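`CC(=O)OCC(C)(C)[c:2]1[n:7][s:1][c:6](=O)[o:5]1>>CC(=O)OCC(C)(C)[C:2]#[N+:7][S-:1].O=[C:6]=[O:5]`

`CC(=O)C(C)(C)[c:2]1[n:7][s:1][c:6](=O)[o:5]1>>CC(=O)C(C)(C)[C:2]#[N+:7][S-:1].O=[C:6]=[O:5]`

Read from left to right, both reactions drawn here are of one class: each is a loss of carbon dioxide from a 1,3,4-oxathiazol-2-one to a nitrile sulfide.

The one change between the two structures is a single group on the carbon attached to the ring: the acetoxymethyl member carries an acetoxymethyl group there, the acetyl member an acetyl group. In both members that carbon also bears two methyl groups and is bonded directly to C2, and the changed group stands on it, one atom away from C2 and outside the ring. Each reactant is a five-membered ring of one sulfur, one nitrogen, one oxygen and two carbon atoms. Around it, C2 is bonded to N7 and O5, N7 to S1, S1 to C6, and C6 to O5; C6 also carries a carbonyl oxygen outside the ring. In both members two ring bonds break, C2-O5 and S1-C6, and no bond forms between atoms previously unbonded. C2-N7, a double bond in the ring as drawn, is a triple bond in the product, and C6-O5, single in the ring, is a double bond in the product. The ring splits into two products: a nitrile sulfide with the chain C2, N7, S1, a positive formal charge on N7, a negative one on S1 and the substituted carbon on C2; and carbon dioxide, built from C6, O5 and the carbonyl oxygen.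

No lower barrier is named where the two lie within 1.0 kcal/mol; for either member a barrier is the height above the reactant at its lowest located minimum; no structure is optimised anew for the other kind of energy: geometries and harmonic frequencies are those of B3LYP-D3(BJ)/def2-SVP; the level and the medium stay the same throughout: B3LYP-D3(BJ)/def2-SVP, in the gas phase; the free energies are for 298.15 K, each molecule taken as an ideal gas at 1 atm. In electronic energy the barrier is 34.4 kcal/mol for the acetoxymethyl member and 32.1 kcal/mol for the acetyl member; between the two lies a gap of 2.3 kcal/mol, the acetyl member being the lower. For the acetoxymethyl member the barrier in free energy is 30.6 kcal/mol, for the acetyl member it is 29.3 kcal/mol, a gap of 1.3 kcal/mol with the acetyl member as the lower. From electronic energy to free energy the acetoxymethyl member's barrier moves by -3.8 kcal/mol and the acetyl member's by -2.8 kcal/mol: the gap (the acetyl member's barrier less the acetoxymethyl member's) goes from -2.3 kcal/mol to -1.3 kcal/mol and so moves by 1.0 kcal/mol. Taking the counted pairs of the class together, 189 pairs of 157 reactions, a single barrier moves by a median of 3.3 kcal/mol, the gap of a pair by a median of 0.2 kcal/mol, signs left aside; eight of ten gaps stay within 0.5 kcal/mol; where the gap is called in electronic energy, in 73 pairs, the order holds in free energy in 64, turns in none and is too close to call in 9; the count takes in this pair too. If a further pair of this class is in question, take the gap in electronic energy as the estimate of the gap in free energy, usually to within 0.5 kcal/mol; a single barrier is another matter: its median move, 3.3 kcal/mol, is at least twice the gap's, 0.2 kcal/mol; how true the harmonic treatment is lies outside these numbers. For this pair the gap's move is 1.0 kcal/mol: beyond the 0.5 kcal/mol that covers eight cases of ten; the acetyl member has the lower barrier in electronic energy and in free energy alike: the order holds.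

How often such an estimate holds was counted on some computed cases of the class; for further cases it may hold less often.

Outside that comparison, on the same geometries, the more reliable ωB97M-V/def2-TZVP gives electronic barriers of 41.8 kcal/mol for the acetoxymethyl member and 38.8 kcal/mol for the acetyl member.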